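Let us begin with the forecaster's first thought on seeing this step on the board: `C[C@H]1[C@H](S(C)(=O)=O)[C@@H:4]2[CH:5]=[CH:3][C@H:8]1[N:2]=[N:1]2>>C[C@H]1[C@H](S(C)(=O)=O)[CH:4]=[CH:5][CH:3]=[CH:8]1.[N:2]#[N:1]`. The forecaster thought at once that C8-N2 and N1-C4 would break in one allowed event and that the six-carbon ring would relax into a conjugated diene. The step drawn here, read from left to right, is a retro-Diels-Alder loss of dinitrogen from the bicyclic adduct of an azine and an alkene.

Let us read the drawing together. The six-carbon ring runs C4, C5, C3, C8, then the carbon with the methyl group, then the carbon with the methylsulfonyl group, and it closes back on C4. N1 and N2 bridge the ring from C4 to C8. C8-N2 and N1-C4 break, and N1 and N2 leave as dinitrogen. C5-C3 drops to a single bond, while C8-C3 and C4-C5 each rise to a double bond.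

Now we follow the forecaster through the questions on the board. The forecaster expected a large driving force because a nitrogen-nitrogen triple bond and a conjugated diene would form. It reasoned that the double bond already in the ring would make the loss of nitrogen easier than in a saturated analogue. The forecaster judged that the barrier would be correspondingly moderate.

What about the two breaking bonds? The forecaster reasoned that the sulfonyl group would slightly stiffen its side of the ring. It expected C8-N2 to stretch somewhat less than N1-C4 at the transition state. Both bonds should remain clearly partly bonded there.

And the look of the transition state? The forecaster reasoned that a strongly exothermic step should have a transition state resembling the reactant. It pictured a ring that had only begun to flatten. The nitrogen-nitrogen bond should have shortened only partway toward a triple bond. The forecaster concluded that the transition state would be early.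

Now we turn to the calculation. For the energies, unless the sentence names something else, read every energy as electronic energy at ωB97M-V/def2-TZVP on geometries from B3LYP-D3(BJ)/def2-SVP in the gas phase and every barrier as measured from the minimum at the reactant end of the path. The climb comes out as a 9.6 kcal/mol barrier at ωB97M-V/def2-TZVP//B3LYP-D3(BJ)/def2-SVP in the gas phase, in electronic energy, above the minimum at the reactant end of the path. The blind forecast of 23.0 kcal/mol for the barrier in electronic energy above the minimum at the reactant end of the path at ωB97M-V/def2-TZVP//B3LYP-D3(BJ)/def2-SVP in the gas phase was 13.4 kcal/mol too high. The whole step comes out at a -38.0 kcal/mol reaction energy at ωB97M-V/def2-TZVP//B3LYP-D3(BJ)/def2-SVP in the gas phase, in electronic energy, between the minima at the two ends of the path.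

The optimised transition state has a single imaginary frequency of 485i cm-1. C8-N2 makes up 48% of the stretching of the two breaking bonds in the imaginary mode, and N1-C4 makes up 52% of the stretching of the two breaking bonds in the imaginary mode.

Take the bond at C8: the path goes from C8-N2 measuring 1.52 Å at the reactant end of the path to C8-N2 measuring 1.75 Å at the transition state. The forecast of 2.08 Å for C8-N2 was 0.33 Å too long. At the other bridgehead, the path goes from N1-C4 measuring 1.53 Å at the reactant end of the path to N1-C4 measuring 1.87 Å at the transition state. The forecast of 2.16 Å for N1-C4 was 0.29 Å too long.

Lengths are one measure, and electrons are another. Here, by bond order is meant the Wiberg bond order in the IAO basis, by charge the IAO charge, at B3LYP-D3(BJ)/def2-SVP. The two breaking bonds show a bond order of 0.64 for C8-N2 at the transition state and a bond order of 0.57 for N1-C4. Between the nitrogens we find a bond order of 2.31 for N2-N1. Around the carbon ring we find a bond order of 1.62 for C5-C3, a bond order of 1.21 for C8-C3 and a bond order of 1.24 for C4-C5.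

For N2, we compare N2 with a charge of -0.10 e at the reactant end of the path with N2 with a charge of -0.07 e at the transition state. For C4, we compare C4 with a charge of -0.06 e at the reactant end of the path with C4 with a charge of -0.10 e at the transition state.

How far have the bonds come? C8-N2 stands at 31% of its change in bond order, and N1-C4 stands at 38% of its change in bond order. The two breaking bonds have made 34% of their change in bond order on average, and the calculation has a synchronicity of 0.90 at the transition state. Along the path the bonds change in one stage. The blind forecast that the transition state would be early holds: this is an early transition state.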